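How high is the barrier for `[H]/N=C(C)\[CH:4]=[CH:6]\[CH2:1]C>>[H]/N=C(/C)[CH:4]1[CH2:6][CH:1]1C`, and what does its transition state look like?

The forecaster thought that C1 would send H1 over to C6 and close onto C4 in one concerted motion. It pictured the open chain collapsing into a three-membered ring.

Before we follow that thought further, read the drawing with me. C1 carries a methyl group and H1, and it is joined to C6. C6 is doubly bonded to C4, and C4 carries the imine carbon. On the product side C1, C4 and C6 make a three-membered ring, and the former H1 now stands on C6. So C1-C4 forms, C6-H1 forms, C1-H1 breaks, and C6-C4 drops to a single bond. Those are the changes you can get with a pencil.

Now for the reasoning on the barrier. The forecaster reasoned that the reactant would lose the conjugation of its alkene with the imine group. It argued that the product would pay for this with a three-membered ring. The forecaster thought that the imine group on C4 could accept some electron density, and it thought that the methyl group on C1 could ease the character developing at C1. It judged that neither would tame a step stretching a carbon-hydrogen bond, forming a bent ring bond and rehybridising three carbons. From these costs it expected a barrier and committed to a figure.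

The forecaster reasoned that the product would lie above the reactant, so the transition state should resemble the product. It expected C1-C4 to be already on the way to a ring bond, and it expected C1-H1 to be considerably stretched. The forecaster concluded that the transition state would be late.

Now let us open the calculation and take the energies. Throughout this answer, barriers are counted from the minimum at the reactant end of the path; unless something else is named they are given in electronic energy, in the gas phase, at ωB97M-V/def2-TZVP//B3LYP-D3(BJ)/def2-SVP. Start with the two ends of the path, where the calculation gives a 7.9 kcal/mol reaction energy in electronic energy between the minima at the two ends of the path at ωB97M-V/def2-TZVP//B3LYP-D3(BJ)/def2-SVP in the gas phase. The climb to the saddle point is the number you asked for. On the geometries optimised at B3LYP-D3(BJ)/def2-SVP, the saddle point's and those of the minima on both sides, the barrier in electronic energy above the minimum at the reactant end of the path in the gas phase comes to 92.0 kcal/mol at B3LYP-D3(BJ)/def2-SVP, 88.0 kcal/mol at M06-2X/def2-TZVP and 87.2 kcal/mol at ωB97M-V/def2-TZVP. The blind forecast of 82.0 kcal/mol for the barrier in electronic energy above the minimum at the reactant end of the path at ωB97M-V/def2-TZVP//B3LYP-D3(BJ)/def2-SVP in the gas phase came out 5.2 kcal/mol too low.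

Next comes the geometry, taken one bond at a time, beginning with the bond that must break. The reactant end of the path has a C1-H1 distance of 1.11 Å at the reactant end of the path, and the saddle point has a C1-H1 distance of 1.10 Å at the transition state. The forecast of 1.35 Å for C1-H1 came out 0.25 Å too long.

Turn now to the ring closure. The product end of the path has a C1-C4 distance of 1.52 Å at the product end of the path, and the saddle point has a C1-C4 distance of 1.85 Å at the transition state. Concerning the ring contact, the forecast of 2.05 Å for C1-C4 came out 0.20 Å too long.

The destination of the hydrogen is the remaining distance to read. The optimised saddle point has a C6-H1 distance of 2.00 Å, and the product end has a C6-H1 distance of 1.09 Å at the product end of the path.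

For the next numbers, the bond orders are of Wiberg's kind, in the IAO basis and the charges are IAO charges, at B3LYP-D3(BJ)/def2-SVP. Around the hydrogen, the saddle point shows a C1-H1 bond order of 0.89 at the transition state and a C6-H1 bond order of 0.03. In the carbon frame it shows a C1-C4 bond order of 0.55 and a C6-C4 bond order of 1.39.

The charges on the two alkene carbons can be read at both places. On C6 the calculation has -0.10 e on C6 at the reactant end of the path, and then -0.37 e on C6 at the transition state. On C4 the values are -0.18 e on C4 at the reactant end of the path and -0.06 e on C4 at the transition state.

Now look at the motion itself. The saddle point has a single imaginary frequency of 552i cm-1. Of the stretching of the three forming and breaking bonds in the imaginary mode, C1-C4 makes up 67%, and of the stretching of the three forming and breaking bonds in the imaginary mode, C1-H1 makes up 0%.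

Progress is the final thing to read. C1-C4 has covered 58% of the way to its product bond order at the transition state, and C1-H1 has covered 5% of the way to its product bond order. C6-H1 has covered 3% of the way to its product bond order. Along the path C1-C4 changes before C1-H1, and the path runs in two stages through a single transition state, with no minimum between them. The three forming and breaking bonds have made 22% of their change in bond order on average at the transition state. The blind forecast that the transition state would be late does not hold: this is an early transition state.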